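Start with who sits where. One molecule, `C[N-:7][N+:2]#[C:1]C(F)(F)F`, is a chain of three atoms: N7, N2, C1. N7 carries a methyl group and the formal negative charge. N2 is its neighbour and carries the formal positive charge, with N7 and C1 as its only bonded partners. C1 is triple-bonded to N2 as drawn and carries the trifluoromethyl group. The other molecule, `C1CC[C:8](=[S:6])C1`, is a five-membered carbon ring with one thiocarbonyl group. C8 is the ring carbon of that group, double-bonded to S6, and S6 has no other neighbour.

Written as one line, the step is `C[N-:7][N+:2]#[C:1]C(F)(F)F.C1CC[C:8](=[S:6])C1>>C[N:7]1[N:2]=[C:1](C(F)(F)F)[S:6][C:8]12CCCC2`.

As drawn, from left to right, this step is a 1,3-dipolar cycloaddition of a nitrile imine to a thiocarbonyl group.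

Reading the drawing, two bonds form: C1-S6 and N7-C8. Each end of the chain picks up one atom of the thiocarbonyl group: C1 takes S6, N7 takes C8. S6-C8 drops to a single bond, and C1-N2 drops from a triple to a double bond. The methyl group and the trifluoromethyl group stay on their atoms. The product has a new five-membered ring holding two nitrogens, one sulfur and two carbons, and this ring shares one carbon with the old carbon ring.

The drawing leaves the path open, so I follow it from the reactant end. For the conventions: the level is B3LYP-D3(BJ)/def2-SVP in the gas phase and the energies are given in electronic energy, unless something else is named; a barrier is counted from the complex of the two partners. Also, charges are IAO charges and bond orders are Wiberg bond orders in the IAO basis.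

Where on the path does the transition state lie? The transition state comes at 17% of the stretch of the path in which the bonds change. Watch C1-S6 and N7-C8 at that spot: at 17% of the stretch of the path in which the bonds change the electronic energy at B3LYP-D3(BJ)/def2-SVP in the gas phase is 2.1 kcal/mol above the complex of the two partners, with C1-S6 at 2.41 Å (bond order 0.29), N7-C8 at 3.00 Å (0.08).

How high is that climb? The calculation gives a 2.1 kcal/mol barrier in electronic energy above the complex of the two partners at B3LYP-D3(BJ)/def2-SVP in the gas phase, beside a 4.6 kcal/mol barrier in electronic energy above the complex of the two partners at ωB97M-V/def2-TZVP//B3LYP-D3(BJ)/def2-SVP in the gas phase.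

Which of the two new bonds has come further at the saddle point? At the transition state, C1-S6 is further along than N7-C8.

How far along are the bond changes there on the whole? Judged by how far the bond changes have come at the transition state, 17% on average (under 40% early, over 60% late), the transition state is early; the per cent of the stretch says where it lies on the way, which is another measure.

Do the two new bonds change together or one after the other? Along the path N7-C8 lags behind C1-S6. The path runs in two stages through a single transition state, with no minimum between them.

Where does each new bond pass the midpoint of its change? C1-S6 reaches half of its change at 27% of the stretch of the path in which the bonds change, and N7-C8 reaches half of its change at 76% of that stretch.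

I check C1-S6 and N7-C8 once more: at 99% of the stretch of the path in which the bonds change the electronic energy at B3LYP-D3(BJ)/def2-SVP in the gas phase is 36.6 kcal/mol below the complex of the two partners, with C1-S6 at 1.78 Å (bond order 0.99), N7-C8 at 1.60 Å (0.89). At 99% of that stretch the path is not yet at its end: the energy there lies 17.1 kcal/mol above the minimum at the product end of the path. Between the two minima, the computed path comes to a -53.7 kcal/mol reaction energy in electronic energy between the minima at the two ends of the path at B3LYP-D3(BJ)/def2-SVP in the gas phase. With the geometries unchanged, a better level, ωB97M-V/def2-TZVP, gives this step a reaction energy of -62.2 kcal/mol.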